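`COC[C:3]#[N+:8][S-:4].C/[N:9]=[CH:7]/CC(F)(F)F`

Let us start with what stays the same in both reactions. Each one joins the imine `C/N=C/CC(F)(F)F` to a chain of three atoms, C3, N8 and S4, and each ends in a ring. On the board we draw the methoxymethyl member: `COC[C:3]#[N+:8][S-:4].C/[N:9]=[CH:7]/CC(F)(F)F>>COC[C:3]1=[N:8][S:4][C@H:7](CC(F)(F)F)[N:9]1C`. Two bonds form, C3-N9 and S4-C7, while C3-N8 drops from a triple to a double bond and N9-C7 drops to a single bond.

Now for the one thing we change. It stands on C3: a methoxymethyl group in this member, a propyl group in the other. C3 gains a bond in this step, and the group sits directly on that reacting atom. The two groups differ at one position: the methoxymethyl group has an oxygen where the propyl group has a methylene, with one methylene between that position and C3.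

What does this single exchange do to the barrier? Does it reach C3-N9, the bond on the carbon that carries the group, or S4-C7 at the other end of the chain as well? What charge sits on C3 at the transition state, and where does each reaction end?

Let us fix our convention: unless something else is named, barriers are counted from the separated molecules and given in electronic energy, in the gas phase, at ωB97M-V/def2-TZVP//B3LYP-D3(BJ)/def2-SVP. For the barrier itself, going from the propyl member to the methoxymethyl member lowers the barrier in electronic energy above the separated molecules at ωB97M-V/def2-TZVP//B3LYP-D3(BJ)/def2-SVP in the gas phase by 1.4 kcal/mol, from 3.4 kcal/mol to 2.0 kcal/mol.

Next we look at each member's transition state, and we agree on our terms for it: by bond order is meant the Wiberg bond order in the IAO basis, by charge the IAO charge, at B3LYP-D3(BJ)/def2-SVP. As for its place on the path, the transition state is early in both members.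

We take C3-N9 now, the bond on the carbon bearing the group, and then S4-C7. How far has each of them come, and what charge sits on S4, N9 and C7? The two members are about the same in the share of its change in bond order that C3-N9 has made, the share of its change in bond order that S4-C7 has made, the charge on S4, the charge on N9 and the charge on C7, all at the transition state.

That leaves C3 itself, the atom that carries the group. The charge on C3 at the transition state of the methoxymethyl member, 0.14 e, is more negative than that at the transition state of the propyl member, 0.17 e.

Where does the step end? The methoxymethyl member arrives at the ring `COCC1=NS[C@H](CC(F)(F)F)N1C`, and the reaction energy in electronic energy between the separate, relaxed molecules of the two sides at ωB97M-V/def2-TZVP//B3LYP-D3(BJ)/def2-SVP in the gas phase for the propyl member, -44.9 kcal/mol, is higher than that for the methoxymethyl member, -48.3 kcal/mol.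

We close with the barrier at the level of the geometries, where the barrier in electronic energy above the separated molecules at B3LYP-D3(BJ)/def2-SVP in the gas phase for the propyl member, -2.1 kcal/mol, is higher than that for the methoxymethyl member, -3.6 kcal/mol.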